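Student: What goes on in this step, and how do I reason it through from the drawing?

Tutor: Begin with the drawing itself: `F[C@H]1[C@@H]([C@@H](O)[C@@H](n2cc(nn2)[CH2:3]OCc2ccc3c(c2)cccc3)OC1)O.c1ccc2C(=O)[N:6](C(=O)c2c1)[O:7]>>n1([C@H]2OC[C@H]([C@H](O)[C@H]2O)F)cc(nn1)[CH:3]OCc1cc2c(cc1)cccc2.c1ccc2C([N:6]([OH:7])C(=O)c2c1)=O`. C3 is a methylene carbon carrying H3. It is bonded to a carbon of the triazole ring and to an ether oxygen, and that oxygen continues through a second methylene to the naphthalene unit. A nitrogen of the triazole bears the ring with the fluorine and the two hydroxyl groups. On the other partner, O7 is the oxygen drawn with an unpaired electron. It sits on N6, and N6 stands between the two carbonyl groups of the phthalimide oxyl. Comparing the two sides of the arrow, H3-O7 forms and C3-H3 breaks. Read left to right, the step is a hydrogen atom transfer to the phthalimide N-oxyl radical.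

Now put the open questions. How long are these two bonds at the transition state? What does N6-O7 do, drawn single on both sides? How high does the barrier lie, and where does the step finish?

For scale, the computation gives a C3-H3 distance of 1.09 Å in the path's first minimum and an H3-O7 distance of 0.97 Å at the product end. The saddle point shows an H3-O7 length of 1.28 Å and C3-H3 at 1.30 Å. The three pictures of the N6-O7 bond carry an N6-O7 distance of 1.25 Å at the path's start, an N6-O7 distance of 1.32 Å in the transition state and an N6-O7 distance of 1.36 Å in the path's last minimum.

Now the energies. Here, barriers are counted from the complex of both partners, as gas-phase electronic energy. Behind geometries and energies stands OrbMol v2, which is a neural network potential. The potential was built to copy ωB97M-V/def2-TZVPD. The electronic energies were corrected by a small network trained on similar steps at the potential's target DFT level. This step has a barrier that comes to 24.4 kcal/mol. Next comes a reaction energy of 4.1 kcal/mol between the minima at either end, where the products stay together as one complex. The start is one located arrangement of the partners, in one conformer, which need not be the lowest. Zero-point energy is left out of the electronic energies, and a hydrogen moves in this step. Not drawn is a hydrogen bond at the start and at the end, from a hydroxyl hydrogen that stays on its atom to a carbonyl oxygen (two bonds from N6).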